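`CC(C)/[CH:7]=[S+:8]/[O-:9].C[C:6]#[CH:2]`

An isopropyl group and a hydrogen sit on C7, the carbon of the sulfine, and S8 links C7 to O9. In the alkyne, propyne, a methyl group sits on C6 and a hydrogen on the terminal carbon C2. The reaction as drawn is `CC(C)/[CH:7]=[S+:8]/[O-:9].C[C:6]#[CH:2]>>CC(C)[C@@H:7]1[S:8][O:9][CH:2]=[C:6]1C`. As drawn, from left to right, this step is a 1,3-dipolar cycloaddition of a sulfine (a thiocarbonyl oxide) to an alkyne.

Where do the formal charges stand? The sulfine is drawn with a plus charge on S8 and a minus charge on O9, and a double bond joins C7 to S8. Propyne carries no formal charge, and the product is also drawn without any.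

Which bonds must form? Two bonds form, and each of them reaches an alkyne carbon. C7-C6 forms between the sulfine carbon and the alkyne carbon that bears the methyl group. O9-C2 forms between the sulfine oxygen and the alkyne carbon that bears the hydrogen. At the saddle point the reacting atoms form a ring of five atoms.

Which of the drawn bonds change? C7-S8 drops to a single bond. C6-C2 goes from a triple bond to a double bond. S8 and O9 are joined by a single line on both sides of the arrow.

What is new in the product? A ring runs through C7, S8, O9, C2 and C6, and it holds the double bond C6-C2. C7 now bears a hydrogen, the isopropyl group, S8 and C6, four different groups, and it is drawn as a stereocentre of one configuration. C6 bears the methyl group and C7, and C2 bears its hydrogen and O9.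

The geometries come from B3LYP-D3(BJ)/def2-SVP; the barriers, electronic energies in the gas phase, count from the separated molecules. From M06-2X/def2-TZVP to ωB97M-V/def2-TZVP this step's barrier goes from 24.5 kcal/mol to 24.5 kcal/mol: by 0.0 kcal/mol. Eight of ten of the 511 steps of its class computed alike show a move between -1.1 kcal/mol and +0.2 kcal/mol, with a median of -0.5 kcal/mol: this step lies inside that span. Between M06-2X/def2-TZVP and ωB97M-V/def2-TZVP the class's median move is small, -0.5 kcal/mol: on a next step of this class computed alike it is the allowance that counts: 0.7 kcal/mol around the barrier at M06-2X/def2-TZVP with the median added, as in eight of ten or more of these steps. Tried on this step: 24.0 kcal/mol expected, 24.5 kcal/mol found at ωB97M-V/def2-TZVP: off by 0.5 kcal/mol, inside the allowance.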